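`[CH2:3]=[N+:7]=[N-:8].CS(=O)(=O)/[CH:4]=[CH:9]/C>>CS(=O)(=O)[C@@H:4]1[CH2:3][N:7]=[N:8][C@H:9]1C`

`[CH2:3]=[N+:7]=[N-:8].C/[CH:4]=[CH:9]/C>>C[C@H:4]1[CH2:3][N:7]=[N:8][C@@H:9]1C`

Read from left to right, both reactions drawn here are of one class: each is a 1,3-dipolar cycloaddition of a diazo compound to an alkene.

The single change between the two drawings is the group on C4: the methylsulfonyl member has a methylsulfonyl group there, the methyl member a methyl group. That group hangs directly on a reacting atom: C4 is one end of the alkene double bond, and a new bond to C3 forms on it. Both members use the same diazo compound, diazomethane, drawn with C3 doubly bonded to N7 and N7 doubly bonded to N8, a plus charge on N7 and a minus charge on N8. C3 is its methylene end. The other partner is an alkene with the double bond C4-C9, drawn trans, and C9 carries a methyl group in both members. The methyl member's alkene is butene with its double bond in the middle. In the methylsulfonyl member's alkene, sulfur is bonded to C4 and carries two oxygens and a methyl group.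

The bond changes are the same in both: C3-C4 forms and N8-C9 forms. C3-N7 drops to a single bond, and C4-C9 drops to a single bond. N7 and N8 are drawn doubly bonded on both sides. No drawn bond breaks outright. Each product is a pyrazoline, a five-membered ring running C3, C4, C9, N8, N7, with no formal charges, a methyl group on C9 and the varied group on C4.

The barriers are given in electronic energy, all of them at B3LYP-D3(BJ)/def2-SVP; the energies in both media rest on the geometries optimised in the gas phase; the two barriers have the same kind of zero: the separated molecules; gaps of 1.0 kcal/mol or less are left uncalled.

In the gas phase the calculation gives 5.1 kcal/mol for the methylsulfonyl member and 15.4 kcal/mol for the methyl member; between the two lies a gap of 10.3 kcal/mol, the methylsulfonyl member being the lower.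

For the methylsulfonyl member the barrier in a conductor-like polarizable continuum model of acetonitrile is 7.4 kcal/mol, for the methyl member it is 16.2 kcal/mol, a gap of 8.8 kcal/mol with the methylsulfonyl member as the lower.

Between the gas phase and the conductor-like model of acetonitrile the two barriers move by +2.3 kcal/mol (the methylsulfonyl member) and +0.8 kcal/mol (the methyl member); taken as the methyl member's barrier less the methylsulfonyl member's, the gap is +10.3 kcal/mol in the gas phase and +8.8 kcal/mol in the conductor-like model of acetonitrile, a move of 1.5 kcal/mol.

Among 120 counted pairs that 137 reactions of the class form, a gap moves by 0.5 kcal/mol in the median where a barrier moves by 0.8 kcal/mol (sizes alone), and by 1.1 kcal/mol or less in eight pairs of ten; of the 100 pairs whose gap is called in the gas phase, the order in the conductor-like model of acetonitrile is the same in 95, the reverse in none and too close to call in 5; the count takes in this pair too.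

Where a further pair of the class comes in, the gap in the gas phase stands for the gap in the conductor-like model of acetonitrile, give or take 1.1 kcal/mol in eight cases of ten; the barriers themselves move somewhat further: 0.8 kcal/mol in the median against 0.5 kcal/mol, less than twice as far; the 1.1 kcal/mol comes from the spread of the gaps' moves and says nothing of the error of the continuum model.

This pair's gap moves by 1.5 kcal/mol, beyond the allowance of 1.1 kcal/mol; the methylsulfonyl member has the lower barrier in the gas phase and in the conductor-like model of acetonitrile alike: the order holds.

How often such an estimate holds was counted on some computed cases of the class; for further cases it may hold less often.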